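`[CH2:4]=[S+:8][O-:9].CO/[CH:2]=[CH:1]/C=O>>CO[C@@H:2]1[O:9][S:8][CH2:4][C@H:1]1C=O`

`[CH2:4]=[S+:8][O-:9].CC/[CH:2]=[CH:1]/C=O>>CC[C@@H:2]1[O:9][S:8][CH2:4][C@H:1]1C=O`

The two reactions shown share their class: either one, taken from left to right as drawn, is a 1,3-dipolar cycloaddition of a sulfine (a thiocarbonyl oxide) to an alkene.

Both left-hand sides hold the same sulfine: its methylene carbon C4 is double-bonded to S8, S8 carries a positive formal charge and O9 a negative one. The partner in the methoxy member and in the ethyl member is an alkene with the double bond C1-C2, and C1 carries a formyl group. Each right-hand side is one molecule with a five-membered ring of C1, C2, O9, S8 and C4. Two bonds are new there: C4-C1 and O9-C2. C4-S8 drops to a single bond, C1-C2 drops to a single bond, and the formal charges on S8 and O9 are gone. The one group changed is the substituent on C2: a methoxy group in the methoxy member, an ethyl group in the ethyl member. On both sides it sits on C2, itself one of the atoms whose bonds change.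

Both reaction energies are defined alike: the difference between the separate, relaxed molecules of the two sides, with the left-hand side subtracted; the structures of reactants and products were optimised once, at B3LYP-D3(BJ)/def2-SVP, and their harmonic frequencies come from that level too; neither the level nor the medium changes: each number is a reaction energy at B3LYP-D3(BJ)/def2-SVP in the gas phase; reaction energies are ranked with their signs, the more negative being the lower, and not ranked at 1.0 kcal/mol or less apart; the zero-point-corrected energy of a molecule is its electronic energy together with what its harmonic vibrations hold at absolute zero. The methoxy member's reaction energy in electronic energy amounts to -42.1 kcal/mol, the ethyl member's to -41.2 kcal/mol; with a difference of 0.9 kcal/mol no lower member is named. For the reaction energy in the zero-point-corrected energy the calculation returns -38.0 kcal/mol for the methoxy member and -36.5 kcal/mol for the ethyl member; the two differ by 1.5 kcal/mol, with the methoxy member the lower. The ethyl member's reaction energy less the methoxy member's equals the energy of an exchange on paper, in which the ethyl member's reaction runs forwards and the methoxy member's backwards. Between electronic energy and the zero-point-corrected energy the shifts in reaction energy are +4.1 kcal/mol for the methoxy member, +4.7 kcal/mol for the ethyl member; the difference was +0.9 kcal/mol and becomes +1.5 kcal/mol: a change of 0.6 kcal/mol. For this class the count runs over 480 pairs, which draw on 376 reactions: one reaction energy shifts by 4.8 kcal/mol and a pair's difference by 0.2 kcal/mol (median sizes); in eight pairs out of ten the difference changes by 0.4 kcal/mol at most; 374 pairs can be ranked in electronic energy, and in the zero-point-corrected energy the ranking is unchanged in 360, reversed in none and lost, as too close, in 14; this pair is one of the pairs counted for the class. For a pair of the class that was not counted, the difference in electronic energy is kept as the estimate in the zero-point-corrected energy, with 0.4 kcal/mol either way covering eight cases out of ten; of the 374 ranked pairs the ranking survives in 360; for a single reaction energy the median shift is 4.8 kcal/mol: at least twice a difference's 0.2 kcal/mol; what is measured is the change of the kind of energy, not the error of the harmonic treatment. This pair's own difference changes by 0.6 kcal/mol between the two settings, outside the rule's 0.4 kcal/mol; no ranking can be given in electronic energy; in the zero-point-corrected energy the methoxy member is the lower.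

How often such an estimate holds was counted on some computed cases of the class; for further cases it may hold less often.

Oxidised sulfur needs a larger basis than def2-SVP. B3LYP-D3(BJ)/def2-SVP puts the electronic reaction energies too low: on the same geometries ωB97M-V/def2-TZVP gives -33.9 kcal/mol for the methoxy member and -33.4 kcal/mol for the ethyl member.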